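`C[Si](C)(C)O/[C:6]([CH:10]=[CH2:9])=[CH:1]/[CH:7]=[CH:11]\[CH3:2]>>C[Si](C)(C)O[C:6](=[CH:10]/[CH3:9])/[CH:1]=[CH:7]\[CH:11]=[CH2:2]`

`CC/[C:6]([CH:10]=[CH2:9])=[CH:1]/[CH:7]=[CH:11]\[CH3:2]>>CC[C:6](=[CH:10]/[CH3:9])/[CH:1]=[CH:7]\[CH:11]=[CH2:2]`

The two reactions drawn here belong to one class: read from left to right, each is a [1,7]-sigmatropic hydrogen shift.

The single change between the two structures is the group on C6: the trimethylsiloxy member carries a trimethylsiloxy group there, joined through its oxygen, and the ethyl member carries an ethyl group. Everything else in the two drawings is the same. Each reactant is an open chain of seven carbons, running C9, C10, C6, C1, C7, C11, C2, with three double bonds in alternation: C10-C9, C1-C6 and C11-C7. C9 is a methylene end, and C2 is a methyl end that carries H2.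

Both members make the same bond changes. The H2-C2 bond breaks and the H2-C9 bond forms, taking H2 from one end of the chain to the other. C10-C9, C1-C6 and C11-C7 drop to single bonds, and C6-C10, C7-C1 and C2-C11 rise to double bonds.

The changed group sits on neither carbon that trades the hydrogen. C10 stands between C6 and C9, and C1, C7 and C11 stand between C6 and C2. Each product is again an open triene, with C9 as the methyl end, C2 as the methylene end and the group still on C6.

The barriers are given in electronic energy, in the gas phase; the zero of both barriers is the reactant at its lowest located minimum; gaps of 1.0 kcal/mol or less are left uncalled; both levels use one set of geometries, optimised at B3LYP-D3(BJ)/def2-SVP.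

At M06-2X/def2-TZVP, the trimethylsiloxy member has a barrier of 29.5 kcal/mol and the ethyl member one of 27.5 kcal/mol, a gap of 2.0 kcal/mol with the ethyl member as the lower.

At ωB97M-V/def2-TZVP the barrier is 30.8 kcal/mol for the trimethylsiloxy member and 28.8 kcal/mol for the ethyl member; the ethyl member's is the lower by 2.0 kcal/mol.

The trimethylsiloxy member's barrier moves by +1.3 kcal/mol from M06-2X/def2-TZVP to ωB97M-V/def2-TZVP, the ethyl member's by +1.3 kcal/mol; the gap, the ethyl member's barrier less the trimethylsiloxy member's, stays at -2.0 kcal/mol: unchanged to the tenth.

Over 164 counted pairs, made of 66 reactions of this class, the same change of level moves a barrier by 1.4 kcal/mol in the median and a pair's gap by 0.2 kcal/mol, sizes without sign; eight of ten gaps move by 0.4 kcal/mol or less; where the gap is called at M06-2X/def2-TZVP, in 97 pairs, the order holds at ωB97M-V/def2-TZVP in 87, turns in none and is too close to call in 10; this pair is one of those counted.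

Should a further pair of this class come up, the gap at M06-2X/def2-TZVP stands for the gap at ωB97M-V/def2-TZVP, give or take 0.4 kcal/mol in eight cases of ten; a barrier by itself moves by 1.4 kcal/mol in the median, at least twice as far as a gap (0.2 kcal/mol); how true either level is lies outside these numbers.

The gap of this pair moves by 0.0 kcal/mol, which lies within the 0.4 kcal/mol that covers eight cases of ten; and the order stands: the lower barrier is the ethyl member's at M06-2X/def2-TZVP and at ωB97M-V/def2-TZVP.

How often such an estimate holds was counted on some computed cases of the class; for further cases it may hold less often.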